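What surrounds the reacting atoms in `O=c1ccn(c[c:6]1[O-:2])CCNC(=O)c1c(=O)oc2cc(OC)ccc2c1.[Br:1][CH2:9]C=C>>c1c2c(oc(c(c2)C(NCCn2c[c:6](c(=O)cc2)[O:2][CH2:9]C=C)=O)=O)cc(c1)OC.[Br-:1]`? In the substrate, O2 carries the negative charge and sits on C6, a carbon of a six-membered ring that also holds a nitrogen. A ring carbonyl group stands next to C6. In the allyl bromide, C9 is a methylene carbon that bears Br1 and has a vinyl group as its neighbour. Which bonds must change? O2-C9 forms and C9-Br1 breaks.

What happens here is a halide displacement at carbon by an aryloxide.

What might the structures alone suggest? From the structures the forecaster expected an anion whose charge spreads from O2 into the ring and, mistakenly, toward the ring carbonyl oxygen; resonance carries O2's charge to the ring CH next to C6, not to that oxygen. The forecaster pictured a softened, weakly basic oxygen attacker. It reasoned that contacts of the anion with the side chain would be partly sacrificed as O2 reached C9, which should raise the barrier somewhat. The vinyl group should offset this through overlap of its pi system with the forming and breaking bonds, and bromide should be a good leaving group. The forecaster concluded that the transition state should be somewhat early to central. The forecaster expected C9-Br1 to be stretched there and O2-C9 to stay well above its final length.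

A sceptic asks for distances. How far apart are O2, C9 and Br1 in the transition state? The computed structure has lengths of 2.13 Å for O2-C9 and 2.40 Å for C9-Br1 at the saddle. For scale, the calculation gives C9-Br1 measuring 2.00 Å in the path's first minimum and O2-C9 measuring 1.44 Å in the path's last minimum.

On O2-C9: the blind forecast of 2.03 Å for O2-C9 at the saddle is 0.10 Å shorter than the calculated value. The forecast of 2.35 Å for C9-Br1 is 0.05 Å shorter than the calculated value.

Is the geometry at C9 known too? The geometry shows an angle O2-C9-Br1 of 164° in the transition structure.

Distances leave open how much bonding each contact carries. The charges and the Wiberg bond orders stem from GFN2-xTB. The calculation assigns O2-C9 with a bond order of 0.23 at the transition state and C9-Br1 with a bond order of 0.49. The bond between O2 and its ring carbon deserves a check as well, and there the saddle point has C6-O2 with a bond order of 1.33.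

Which partner gives electrons? The substrate has given up charge at the saddle point, and the allyl bromide has taken up charge at the transition state.

One question remains: how high is the barrier? The scale is gas-phase free energy (1 atm, 298 K, Grimme's treatment of low modes), from the partners' complex, if nothing else is said. The origin of the coordinates and energies is a neural network potential named OrbMol v2. The step requires a barrier of 12.6 kcal/mol. The blind guess of 14.0 kcal/mol for the barrier lies 1.4 kcal/mol over the calculated value. One starting conformer underlies the barrier. The potential approximates ωB97M-V in def2-TZVPD.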